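You are looking at a five-membered ring that carries an ethyl group, a meta-chlorophenyl group and an exocyclic carbonyl oxygen. Here is the step as drawn: `CC[n:8]1[n:7][c:6](-c2cccc(Cl)c2)[o:9][c:2]1=O>>CC[N-:8][N+:7]#[C:6]c1cccc(Cl)c1.O=[C:2]=[O:9]`. The step drawn here, read from left to right, is a loss of carbon dioxide from a 1,3,4-oxadiazol-2(3H)-one to a nitrile imine. Where does each group stand? The ethyl group is on N8, one of the two adjacent ring nitrogens; its neighbour N7 bears no substituent. The meta-chlorophenyl group is on C6, the ring carbon that holds O9. The carbonyl oxygen is on C2, the ring carbon that links O9 to N8. Which bonds are gone on the product side? Two of them: C6-O9 breaks, and N8-C2 breaks. Both are bonds of the ring, and with both gone the ring is open and the reactant has split into two molecules. What is new on the product side? You find no pair of atoms joined there that stood apart in the reactant. The new features are in the bond orders and formal charges as drawn. In one product C2 and O9 stay bonded, C2-O9 rises to a double bond, and C2 carries two double bonds to its two oxygens: that molecule is carbon dioxide. The second molecule is a chain running from the aryl-bearing C6 through N7 to N8. C6-N7 is drawn as a triple bond, N7 carries a formal positive charge, and N8, left with the ethyl group, carries a formal negative charge. Energies, geometries and harmonic frequencies alike come from B3LYP-D3(BJ)/def2-SVP, gas phase; for both reaction energies the reactant side's energy is taken off the product side's: a difference between the separate, relaxed molecules of the two sides; throughout this class one molecule becomes two; 298.15 K, every species an ideal gas at 1 atm. In electronic energy the reaction energy is 50.0 kcal/mol, in free energy 33.8 kcal/mol: this step's correction comes to -16.2 kcal/mol. The entropy term alone comes to -13.5 kcal/mol: two molecules move and turn freely where one did, and what was vibration is now free motion; beside the entropy term stands -2.7 kcal/mol of zero-point energy and thermal enthalpy. Taking every class together, over 8,144 computed steps in which one molecule becomes two, none larger than 24 non-hydrogen atoms, around a median of -15.1 kcal/mol, four in five of the corrections lie from -17.1 kcal/mol to -13.3 kcal/mol; for a similar step of a class not counted here: take 15.1 kcal/mol off its electronic reaction energy; margin 2.0 kcal/mol. That margin comes from the steps counted, most of which lose a small molecule, and does not hold for every class: many steps that split a molecule take off about 18 kcal/mol. Among 111 counted steps of this class the median correction is -16.4 kcal/mol; -16.9 kcal/mol to -15.7 kcal/mol holds four in five; the step told here stands inside that range. Knowing the class sharpens the estimate: take 16.4 kcal/mol off the electronic reaction energy of a further step to reach the one in free energy, margin 0.7 kcal/mol, that range's farthest reach from its median; such a margin covers the correction alone and says nothing of how accurate either reaction energy is. The coarser rule, worked on this step, gives 34.9 kcal/mol where the calculation has 33.8 kcal/mol: 1.1 kcal/mol apart, inside the coarser rule's margin of 2.0 kcal/mol. The class's rule, worked likewise: 50.0 kcal/mol less 16.4 kcal/mol gives 33.6 kcal/mol, 0.2 kcal/mol from the computed 33.8 kcal/mol, inside the class's margin of 0.7 kcal/mol; of the two the class's rule lands nearer.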